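Exam question: at what point of its path does the saddle point of `N#CC[C:4]1(CC#N)[CH:10]=[CH:7][CH:1]=[CH:2][CH2:9][S:5]1(=O)=O>>N#CC[C:4](CC#N)=[CH:10]/[CH:7]=[CH:1]\[CH:2]=[CH2:9].O=[S:5]=O` lie, and how does that place stand among the steps of its class?

Two bonds have to break, C4-S5 and C9-S5, and both of them end at the same sulfur atom. No bond forms between atoms that were apart in the reactant. The reactant `N#CCC1(CC#N)C=CC=CCS1(=O)=O` gives the triene `C=C/C=C\C=C(CC#N)CC#N` and sulfur dioxide `O=S=O`. As drawn, from left to right, this step is a cheletropic loss of sulfur dioxide from a 2,7-dihydrothiepine 1,1-dioxide to a hexa-1,3,5-triene whose middle double bond is cis along the chain.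

The answer starts from the reactant. Its ring has seven atoms: S5, C4, C10, C7, C1, C2 and C9, in that order around the ring. S5 carries two oxygen atoms, each drawn with a double bond, and these stay on it and leave with it as sulfur dioxide. The two carbons bonded to sulfur differ as drawn. C4 carries no hydrogen: beside S5 and C10 it holds two cyanomethyl groups, each a methylene with a cyano group at its end. C9 is a methylene, bonded to S5 and C2. Between them lie four ring carbons, C10, C7, C1 and C2, each with one hydrogen. They are drawn with two double bonds, C10-C7 and C1-C2, joined by the single bond C7-C1.

With both bonds to S5 broken, the carbon chain stays whole and the double bonds shift by one position along it. C4-C10 rises to a double bond, C7-C1 rises to a double bond and C2-C9 rises to a double bond. C10-C7 drops to a single bond and C1-C2 drops to a single bond. The six carbons C4, C10, C7, C1, C2 and C9 thus form an open chain with three double bonds. C4 is now one end of that chain and carries both cyanomethyl groups; C9 is the other end, a methylene with two hydrogens. The cyano groups stand two bonds away from C4 on both sides of the reaction. No atom carries a formal charge on either side.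

At B3LYP-D3(BJ)/def2-SVP in the gas phase: electronic energies, counted from the minimum at the reactant end of the path; a bond's progress is the share made of its change in Wiberg bond order between the path's two ends. 19.0 kcal/mol is the barrier, +5.6 kcal/mol the reaction energy. At the saddle point C4-S5 measures 2.26 Å (bond order 0.33) and C9-S5 measures 2.44 Å (bond order 0.24). The 106 steps of its class, computed alike, have a median of 64% for how far the two breaking bonds have come at the saddle point, and eight of ten lie between 59% and 67%; here it is 60% on the mean: this step lies at the lower edge of that span, within a point of its end. Cut in two at their median reaction energy, +12.3 kcal/mol, these steps part so: the less uphill half has its saddle points at a median of 63%, the other half at 65%: 2 points apart, the less uphill half the less far along, but step by step the tie is weak (a correlation of +0.47 between reaction energy and progress; under +0.50): in this class the two halves do not part clearly; this step is of the less uphill half. Three classes, computed alike and ordered by their median reaction energies, each with that median and, behind it, the median of how far the bonds have come at its saddle points: 395 steps of the kind a 1,3-dipolar cycloaddition of a nitrile sulfide to an alkyne: -75.2 kcal/mol, 18%; 179 steps of the kind a [4+2] cycloaddition of an alpha-oxoketene with a carbonyl compound to a 1,3-dioxin-4-one: -23.6 kcal/mol, 23%; this step's own class, 106 steps: +12.3 kcal/mol, 64%. Within 5 points of the median of this step's class: there lie eight of ten or more of its steps, and so much a next step of the class has to allow for. This step's barrier is better taken from ωB97M-V/def2-TZVP, which on the same geometries gives 34.7 kcal/mol. On the same geometries ωB97M-V/def2-TZVP puts this step's reaction energy about 5 kcal/mol higher than B3LYP-D3(BJ)/def2-SVP does, which would make it about +11 kcal/mol. At ωB97M-V/def2-TZVP the median reaction energy for this step's class would be about +22 kcal/mol in place of +12.3 kcal/mol. At ωB97M-V/def2-TZVP the median reaction energy for the 1,3-dipolar cycloaddition of a nitrile sulfide to an alkyne would be about -83 kcal/mol in place of -75.2 kcal/mol.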